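`C[C:6](=O)[N:1](N)[C:8](C)=[O:7]`

Straight off the drawing: N1 carries an amino group and two acetyl groups, one through C6 and one through C8, in `C[C:6](=O)[N:1](N)[C:8](C)=[O:7]>>C[C:6](=O)[O:7]/[C:8](C)=[N:1]/N`. In this step a carbon-oxygen bond forms, a carbon-nitrogen bond breaks, a carbon-nitrogen single bond becomes a double bond and a carbon-oxygen double bond becomes a single bond; the steps of its class, steps that start from one molecule, taken from two public data sets and computed anew, all share this pattern of bonds between the same elements. Of a structure only the changing bonds, and which of them have an atom in common, decide on membership; 10 non-hydrogen atoms is the largest member's size. The reactant is one neutral molecule, an imide whose nitrogen, N1, also bears that amino group. C6 and C8 are both carbonyl carbons, and each bears a methyl group. O7 is the carbonyl oxygen on C8; the carbonyl oxygen on C6 carries no label, and the amino nitrogen has none either. N1 bears no hydrogen, and no formal charge is drawn anywhere. C6-O7 is the new bond and N1-C6 breaks. N1-C8 rises to a double bond and C8-O7 drops to a single bond. The reacting atoms are N1, C6, O7 and C8, and at the saddle point they form a ring of four atoms. New in the product, `C[C:6](=O)[O:7]/[C:8](C)=[N:1]/N`: O7 links C6 to C8, making C6 the carbonyl carbon of an acetoxy group on C8. C8 now bears that acetoxy group, its methyl group and a double bond to N1. N1 now bears just the amino group beside that double bond. Gas phase, electronic energies, barriers from the minimum at the reactant end of the path; the geometries come from B3LYP-D3(BJ)/def2-SVP. At B3LYP-D3(BJ)/def2-SVP this step's barrier is 40.1 kcal/mol, at ωB97M-V/def2-TZVP 38.8 kcal/mol: a move by -1.3 kcal/mol. For that change the class's median is -1.3 kcal/mol over 122 steps computed alike; eight of ten lie between -2.6 kcal/mol and +2.0 kcal/mol; this step lies inside that span. A median move of -1.3 kcal/mol is less than the scatter around it: the allowance counts for more than the median; what carries over to a next step computed alike is the barrier at B3LYP-D3(BJ)/def2-SVP plus the class's median, with an allowance of 3.3 kcal/mol, as an estimate of the barrier at ωB97M-V/def2-TZVP: eight of ten or more of the counted steps lay inside. Left as it stands, this step's 40.1 kcal/mol at B3LYP-D3(BJ)/def2-SVP lies 1.3 kcal/mol from its barrier at ωB97M-V/def2-TZVP; the class's median added gives a sum of 38.8 kcal/mol, 0.0 kcal/mol away: within the allowance. This step belongs to the 122 steps counted.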